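Reading the drawing, before any energy. One partner is `C/[N+:3]([O-:5])=[CH:9]/C1CC1`, a nitrone. N3 carries a methyl group and a formal plus charge, O5 sits on N3 with a formal minus charge, and C9 is double-bonded to N3 and carries one hydrogen and a cyclopropyl group. The other partner is `CO[C:7]#[CH:1]`: C7 carries a methoxy group, C1 carries one hydrogen, and a triple bond joins them. So the nitrone offers two ends, C9 and O5, with N3 between them, and the alkyne offers two ends, C7 and C1.

That gives a fork with two pairings, and on each path two bonds form. On the path named substituted carbon at carbon, C9-C7 forms and O5-C1 forms, and the product is `CO[C:7]1=[CH:1][O:5][N:3](C)[C@@H:9]1C1CC1`. There the cyclopropyl-bearing C9 is bonded directly to the methoxy-bearing C7, and O5 sits on C1. On the path named substituted carbon at oxygen, C9-C1 forms and O5-C7 forms, and the product is `CO[C:7]1=[CH:1][C@@H:9](C2CC2)[N:3](C)[O:5]1`. There C9 is bonded to C1, and the methoxy-bearing C7 also carries O5. Each product is a ring of five atoms with N3 and O5 as neighbours and a double bond between C7 and C1. On both paths C9-N3 drops to a single bond. The atoms are the same on both sides of the fork; what differs is which end of the alkyne meets which end of the nitrone.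

What would one guess from the structures alone? The forecaster reasoned that O5 would be the electron-rich end of the dipole and that C9 would carry the low-lying empty orbital as the electrophilic end. It reasoned that the methoxy lone pair would push electron density onto C1 and that C7 would be the comparatively positive end of the alkyne. The forecaster argued that the empty orbital of the dipole would meet the filled orbital of the alkyne and that the best overlap would pair C9 with C1. That pairing would also put O5 onto C7, which the forecaster thought the partner of matched charge. The forecaster reasoned that the methoxy and cyclopropyl groups would stay apart on this pairing and that forcing C7 onto C9 would bring them together. The forecaster expected that the substituted carbon at oxygen path would have the lower barrier and that the two effects would reinforce each other into a clear separation of the barriers.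

The setting, unless another is named: electronic energy, ωB97M-V/def2-TZVP//B3LYP-D3(BJ)/def2-SVP, the gas phase, with a barrier measured from the separated molecules. The blind forecast that the substituted carbon at oxygen path would have the lower barrier holds: the barrier in electronic energy above the separated molecules at ωB97M-V/def2-TZVP//B3LYP-D3(BJ)/def2-SVP in the gas phase on the substituted carbon at carbon path, 14.2 kcal/mol, is higher than that on the substituted carbon at oxygen path, 11.5 kcal/mol. As for the size of the gap, the blind forecast of 4.0 kcal/mol for the gap by which the substituted carbon at oxygen path would lie below the other, both barriers taken in electronic energy above the separated molecules at ωB97M-V/def2-TZVP//B3LYP-D3(BJ)/def2-SVP in the gas phase, came out 1.3 kcal/mol too large, which counts as a hit.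

Now the saddle points. In the calculation, the transition state on each path has the reacting atoms in a ring of five atoms. By bond order is meant the Wiberg bond order in the IAO basis, at B3LYP-D3(BJ)/def2-SVP. How far have the forming bonds come at each saddle point? Start with the pairing of C9 with C7 and O5 with C1: C9-C7 has made 33% of its change in bond order at the transition state of the substituted carbon at carbon path, and O5-C1 has made 27% of its change in bond order. That transition state has a synchronicity of 0.89 at the transition state of the substituted carbon at carbon path. Over to the pairing of C9 with C1 and O5 with C7: C9-C1 has made 32% of its change in bond order at the transition state of the substituted carbon at oxygen path, and O5-C7 has made 23% of its change in bond order. That transition state has a synchronicity of 0.84 at the transition state of the substituted carbon at oxygen path.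

Setting the two paths side by side, the substituted carbon at oxygen path is favoured over the substituted carbon at carbon path, of the paths computed, and the barrier in electronic energy above the separated molecules at ωB97M-V/def2-TZVP//B3LYP-D3(BJ)/def2-SVP in the gas phase of the substituted carbon at oxygen path lies 2.7 kcal/mol below that of the substituted carbon at carbon path.

What sets the two saddle points apart? Where does each stand along its path? The transition state is early in both paths. And the forming bonds, averaged over each pair? The mean share of their change in bond order that the two forming bonds have made at the transition state of the substituted carbon at carbon path, 30%, and that at the transition state of the substituted carbon at oxygen path, 28%, are about the same.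

Next, the whole reaction, from the two partners to each ring. The reaction energy in electronic energy between the separate, relaxed molecules of the two sides at ωB97M-V/def2-TZVP//B3LYP-D3(BJ)/def2-SVP in the gas phase on the substituted carbon at carbon path, -53.0 kcal/mol, is higher than that on the substituted carbon at oxygen path, -59.7 kcal/mol. One last pair of barriers for these notes: the barrier in electronic energy above the separated molecules at B3LYP-D3(BJ)/def2-SVP in the gas phase on the substituted carbon at oxygen path, 6.3 kcal/mol, is lower than that on the substituted carbon at carbon path, 9.2 kcal/mol.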